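Let us start with what is drawn on the board. One partner is `C/[N:8]=[CH:5]\[OH:6]`: N8 carries a methyl group and is doubly bonded to C5, and C5 carries the hydroxyl group, O6 with H6 on it. The other partner is `N=[C:3]=[NH:4]`, a central carbon C3 held between two nitrogens by cumulated double bonds, N4 being one of those nitrogens. In the product `[H]/N=[C:3](/[NH2:4])[N:8](C)[CH:5]=[O:6]` N8 sits between three carbons, C5 has become a formyl carbon, and N4 holds an extra hydrogen.

We can read the bookkeeping straight off. N8-C3 forms. N4-H6 forms. O6-H6 breaks. C5-O6 rises to a double bond, N8-C5 drops to a single bond, and C3-N4 drops to a single bond. At the transition state the reacting atoms H6, O6, C5, N8, C3 and N4 form a ring of six atoms.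

Now, what would we say with only these drawings in hand? The forecaster reasoned that C3 is a strong electrophile and that N8 is a reasonable nucleophile, so the attack should be cheap. It reasoned that N4 would turn basic only once C3 starts to change its shape, so the proton should move after the attack. The forecaster pictured the nitrogen-carbon bond developing while H6 stays on O6, and it expected the path to show two recognisable stages. The forecaster judged that bond making and bond breaking would both be partly developed at the saddle point, so the transition state should sit midway. From the good electrophile, the cyclic arrangement and the middling nucleophile it expected a barrier that is easy to pass.

Before we walk the path we fix our conventions: barriers are counted from the complex of the two partners; unless something else is named they are given in electronic energy, in the gas phase, at B3LYP-D3(BJ)/def2-SVP. Also, by bond order is meant the Wiberg bond order in the IAO basis.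

We begin at the reactant end and look at where H6 stands between O6 and N4, and at the gap from N8 to C3: 2% into the stretch of the path in which the bonds change, the electronic energy at B3LYP-D3(BJ)/def2-SVP in the gas phase stands at 6.6 kcal/mol above the complex of the two partners; N4-H6 is 1.77 Å long (bond order 0.11), N8-C3 is 2.69 Å long (0.01), O6-H6 is 0.98 Å long (0.74).

Where is the top of the path? In the calculation the transition state comes at 34% of the stretch of the path in which the bonds change. For the climb itself we get a barrier of 26.2 kcal/mol in electronic energy above the complex of the two partners at B3LYP-D3(BJ)/def2-SVP in the gas phase. Beside it, on the same geometries, stands a barrier of 30.1 kcal/mol in electronic energy above the complex of the two partners at ωB97M-V/def2-TZVP//B3LYP-D3(BJ)/def2-SVP in the gas phase. On the height, the blind forecast of 14.0 kcal/mol for the barrier in electronic energy above the complex of the two partners at B3LYP-D3(BJ)/def2-SVP in the gas phase was 12.2 kcal/mol too low. The blind forecast that the transition state would be central holds: judged by how far the bond changes have come, the transition state is central.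

Beyond the top we look again at the same three bonds, at the proton's two contacts and at the nitrogen-carbon distance: 49% into the stretch of the path in which the bonds change, the electronic energy at B3LYP-D3(BJ)/def2-SVP in the gas phase stands at 21.3 kcal/mol above the complex of the two partners; N4-H6 is 1.05 Å long (bond order 0.76), N8-C3 is 2.08 Å long (0.43), O6-H6 is 1.64 Å long (0.12).

Which of the two new bonds moves when? The computed path says that along the path N8-C3 lags behind N4-H6. So the guess that the proton would reach N4 only after the attack does not hold. For the new nitrogen-carbon bond set against the breaking bond to H6, the blind forecast that N8-C3 would change before O6-H6 along the path has the numbers leaning against it: they put O6-H6 ahead, though not by enough on every measure for a firm call. As to the shape of the whole path, the forecast that the path would run in two stages does not hold: the path has a single stage.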